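`C[CH2:3][C:9](=O)[CH:7]=[N+:1]=[N-:4]`

Read as drawn, the reacting atoms of this case lie along a short chain: an ethyl group, attached through its methylene carbon C3, stands on the carbonyl carbon C9, and C9 is bonded in turn to C7, which bears one hydrogen and the diazo group. The reaction as drawn is `C[CH2:3][C:9](=O)[CH:7]=[N+:1]=[N-:4]>>C[CH2:3][CH:7]=[C:9]=O.[N:1]#[N:4]`. As drawn, from left to right, this step is a Wolff rearrangement.

The reactant, `C[CH2:3][C:9](=O)[CH:7]=[N+:1]=[N-:4]`, is an open-chain diazoketone with no ring. Its diazo unit is drawn with a formal positive charge on N1, the atom bonded to C7, and a formal negative charge on the terminal N4. C7 is joined to N1 by a double bond, and N1 is joined to N4 by a second double bond. C9 holds its oxygen by a double bond and is joined to C3 and to C7 by single bonds. The terminal methyl group stays attached to C3 on both sides of the arrow.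

Between the two sides, two bonds break and one forms. C7-N1 breaks, and the diazo nitrogens leave as the separate neutral molecule `[N:1]#[N:4]`, in which N1-N4 rises to a triple bond. C3-C9 breaks and C3-C7 forms, and the ethyl group changes its point of attachment from C9 to C7. C9-C7 rises to a double bond. The organic product, `C[CH2:3][CH:7]=[C:9]=O`, is a ketene: C7 now bears the ethyl group and its hydrogen, and C9 bears the oxygen and the new double bond to C7.

Barriers from the reactant at its lowest located minimum, in electronic energy, in the gas phase, on geometries optimised at B3LYP-D3(BJ)/def2-SVP. 44.4 kcal/mol at B3LYP/def2-SVP, 44.5 kcal/mol at B3LYP-D3(BJ)/def2-SVP: this step's barrier moves by +0.1 kcal/mol between the two. Of its class 101 steps are computed alike: for them that move has a median of 0.0 kcal/mol, and eight of ten lie between -0.7 kcal/mol and +0.8 kcal/mol: this step lies inside that span. The class's median move, 0.0 kcal/mol, is small: what counts on a next step of this class computed alike is the allowance: the barrier at B3LYP/def2-SVP with the median added came within 0.8 kcal/mol of the barrier at B3LYP-D3(BJ)/def2-SVP in eight of ten or more of these steps. For this step the sum is 44.4 kcal/mol and the barrier at B3LYP-D3(BJ)/def2-SVP 44.5 kcal/mol: 0.1 kcal/mol apart, within the allowance; with nothing added the two barriers lie 0.1 kcal/mol apart; this step is one of the 101 steps counted. This step's barrier is better taken from ωB97M-V/def2-TZVP, which on the same geometries gives 34.1 kcal/mol.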